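On seeing the structures, the forecaster thought the separation of charge very costly in the gas phase. The reaction as drawn is `CC(C)(C)CC[N@H+:3]([C@@H]1C(=O)C(=O)/C1=C\c1ccc(Br)cc1)[C@@:8](Oc1ccccc1)(OC(C)(C)C)[O-:1].c1c[c:6]([nH:9]cc1)=[O:7]>>[OH:1][C@@:8]([N:3](CCC(C)(C)C)[C@H]1/C(C(C1=O)=O)=C/c1ccc(cc1)Br)(OC(C)(C)C)Oc1ccccc1.c1c[n:9][c:6](cc1)[OH:7]`. The step is a proton relay by way of 2-pyridone that turns a zwitterionic tetrahedral adduct into the neutral one. In the adduct, N3 bears H3 and a formal positive charge, and it is bonded to C8 and to a four-membered ring with two carbonyl groups. C8 also carries O1, with a formal negative charge, a phenoxy group and a tert-butoxy group. In the pyridone, N9 bears H9 and C6 bears O7. As drawn, O1-H9 and H3-O7 form, while N3-H3 and N9-H9 break. In the products, O1 bears the former H9 and O7 bears the former H3.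

The forecaster judged the alkoxide oxygen O1 to be a strong base despite its phenoxy and tert-butoxy neighbours. It reasoned that the ammonium nitrogen N3 was unusually acidic. The forecaster pictured the barrier as mostly the cost of moving two light atoms together. It argued that charge neutralisation would offset some loss of amide-like stabilisation in the pyridone. The alkoxide should be the stronger driving partner, so H9 should be largely delivered to O1. The forecaster expected O1-H9 at the transition state to resemble a stretched hydroxyl bond. The ammonium proton should be less advanced, with N3-H3 stretched and H3 not fully transferred to O7. The forecaster concluded with one value for the barrier and one length each for N3-H3 and O1-H9.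

The coordinates and energies stem from a neural network potential named OrbMol v2. Gas-phase electronic energy is meant, counted from the starting minimum; at the reactant end the molecules lie together as one complex. The climb comes out as a 5.3 kcal/mol barrier, and the blind guess of 3.5 kcal/mol for the barrier lies 1.8 kcal/mol under the calculated value. The step as a whole carries a -1.4 kcal/mol reaction energy, between the two end minima, the products staying together as one complex. The start is one located arrangement of the partners, in one conformer, which need not be the lowest.

Wiberg bond orders are those of GFN2-xTB. For H9, the saddle point has O1-H9 with a bond order of 0.52 at the transition state and N9-H9 with a bond order of 0.34. For H3, the same structure has N3-H3 with a bond order of 0.68 and H3-O7 with a bond order of 0.21. Among the heavy atoms, the saddle point shows C8-O1 with a bond order of 1.13 and O7-C6 with a bond order of 1.37.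

The distances give the same structure in ångström. On the pyridone side, the reactant has N9-H9 of length 1.05 Å at the reactant end, and the saddle point has an N9-H9 distance of 1.37 Å at the saddle. The product has O1-H9 at 0.99 Å at the path's end. The saddle point has O1-H9 measuring 1.13 Å at the saddle, and the forecast of 1.15 Å for O1-H9 is 0.02 Å longer than the calculated value. Turning to H3, the product has H3-O7 at 1.00 Å at the product end of the path, and the saddle point has H3-O7 measuring 1.47 Å at the saddle. On the ammonium side, the reactant has an N3-H3 length of 1.05 Å at the path's reactant end. The saddle point has N3-H3 measuring 1.11 Å at the saddle point, and the guess of 1.20 Å for N3-H3 is 0.09 Å longer than the calculated value. The potential aims to copy ωB97M-V/def2-TZVPD. The energy of the saddle point was lowered by three tenths of a kcal/mol, a correction fitted to DFT on related steps. The electronic energies contain no zero-point energy, and a hydrogen moves in this step.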